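`O=[C:1]([CH:5]=[N+:8]=[N-:2])[CH2:9]C1OCCO1>>[N:2]#[N:8].O=[C:1]=[CH:5][CH2:9]C1OCCO1`

`O=[C:1]([CH:5]=[N+:8]=[N-:2])[CH2:9]c1ncco1>>[N:2]#[N:8].O=[C:1]=[CH:5][CH2:9]c1ncco1`

Each of the two reactions drawn here, read from left to right, is a Wolff rearrangement.

The single change between the two structures is the group on C9: a 1,3-dioxolan-2-yl group in the 1,3-dioxolan-2-yl member and an oxazol-2-yl group in the oxazol-2-yl member. Both groups are five-membered rings, each joined through the ring carbon that lies between two heteroatoms: two oxygen atoms in the saturated ring of the dioxolanyl group, one nitrogen and one oxygen in the unsaturated ring of the oxazolyl group. The rest of each reactant is the same diazo ketone. The carbonyl carbon C1 is bonded to the methylene carbon C9 and to the diazo carbon C5, and C5 bears one hydrogen and the chain of N8 and N2. In both reactions C5-N8 breaks, C9-C1 breaks and C9-C5 forms, while C1-C5 rises to a double bond and N8-N2 to a triple bond. The changed group thus stands directly on C9, an atom that loses one bond and gains another, and none of its ring atoms has a bond made or broken. N8 and N2 leave as dinitrogen. The other product of each reaction is a ketene, with C1 bonded to its oxygen and to C5, and with C9 and its group now on C5.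

All barriers here come from one level, B3LYP-D3(BJ)/def2-SVP, in the gas phase; either member's barrier starts from the reactant at its lowest located minimum; two barriers that lie 1.0 kcal/mol or less apart count as too close to call; the geometries come from B3LYP-D3(BJ)/def2-SVP for both kinds of energy, the harmonic frequencies from the same level; 298.15 K and 1 atm, ideal gas, are the conditions of the free energies.

In electronic energy the barrier is 44.4 kcal/mol for the 1,3-dioxolan-2-yl member and 45.8 kcal/mol for the oxazol-2-yl member: the 1,3-dioxolan-2-yl member has the lower barrier, by 1.4 kcal/mol.

The 1,3-dioxolan-2-yl member comes to a barrier of 38.2 kcal/mol in free energy, the oxazol-2-yl member to one of 40.3 kcal/mol, a gap of 2.1 kcal/mol with the 1,3-dioxolan-2-yl member as the lower.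

The change from electronic energy to free energy moves the 1,3-dioxolan-2-yl member's barrier by -6.2 kcal/mol and the oxazol-2-yl member's by -5.5 kcal/mol; the oxazol-2-yl member's barrier less the 1,3-dioxolan-2-yl member's makes a gap of +1.4 kcal/mol before the change and of +2.1 kcal/mol after, a move of 0.7 kcal/mol.

Over 65 counted pairs, made of 69 reactions of this class, 5.0 kcal/mol is the median size of a barrier's move and 1.0 kcal/mol that of a gap's; eight of ten gaps move by 1.9 kcal/mol or less; taken over the 24 pairs whose gap is called in electronic energy: the same order in free energy in 16, the other order in 1, too close to call in 7; this pair is among those counted.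

For a further pair of this class, what the gap is in electronic energy serves as the estimate in free energy, and eight of ten stay within 1.9 kcal/mol of that; a single barrier is another matter: its median move, 5.0 kcal/mol, is at least twice the gap's, 1.0 kcal/mol; none of these numbers says how accurate the harmonic treatment is.

With 0.7 kcal/mol, the move of this pair's gap lies within the allowance of 1.9 kcal/mol; the pair's order holds: the 1,3-dioxolan-2-yl member has the lower barrier in electronic energy and in free energy.

How often such an estimate holds was counted on some computed cases of the class; for further cases it may hold less often.

Outside that comparison, on the same geometries, the more reliable ωB97M-V/def2-TZVP gives electronic barriers of 32.4 kcal/mol for the 1,3-dioxolan-2-yl member and 35.4 kcal/mol for the oxazol-2-yl member.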